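Begin with the bonds, class. Two new bonds must form between the azide `C[N:1]=[N+:8]=[N-:4]` and the ring alkene `CC(=O)O[C:9]1=[CH:6]CCC1`: one from N1 and one from N4, each to a carbon of the double bond. On the alkene side, C9-C6 drops to a single bond. On the azide side, N1-N8 drops to a single bond. What about N8, the middle nitrogen? It gains no bond to carbon at all.

Now look at the ends, and draw them for yourself. N1 carries the methyl group, and N4 is the bare terminal nitrogen. C9 carries the acetoxy group, and C6 carries a hydrogen. You can pair those ends in two ways, and that is our fork.

In one pairing, N1-C9 forms and N4-C6 forms: `C[N:1]=[N+:8]=[N-:4].CC(=O)O[C:9]1=[CH:6]CCC1>>CC(=O)O[C@:9]12CCC[C@H:6]1[N:4]=[N:8][N:1]2C`. We call this the acetoxy-bearing carbon at substituted nitrogen path. In the other pairing, N1-C6 forms and N4-C9 forms: `C[N:1]=[N+:8]=[N-:4].CC(=O)O[C:9]1=[CH:6]CCC1>>CC(=O)O[C@:9]12CCC[C@H:6]1[N:1](C)[N:8]=[N:4]2`. We call this the acetoxy-bearing carbon at terminal nitrogen path. What do the two share? Either product holds a new ring of five atoms, three nitrogens and two carbons, fused to the original carbon ring of five atoms at C9 and C6. What differs is which carbon each end of the azide meets.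

You need one convention for the bonds: the bond orders are of Wiberg's kind, in the IAO basis, at B3LYP-D3(BJ)/def2-SVP. Now you can put the open questions. How far has each new bond come at each transition state? How high is each barrier? Does one barrier stand clear of the other? And how do the two products compare in energy?

Take the acetoxy-bearing carbon at substituted nitrogen path. At its transition state the reacting atoms N1, N8, N4, C6 and C9 form a ring of five atoms. How long are the two new contacts? N1-C9 at the transition state of the acetoxy-bearing carbon at substituted nitrogen path, 2.21 Å, is longer than N4-C6, 2.12 Å. And how far have they come? N1-C9 has covered 28% of the way to its product bond order at the transition state of the acetoxy-bearing carbon at substituted nitrogen path, and N4-C6 has covered 37% of the way to its product bond order.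

Now turn to the acetoxy-bearing carbon at terminal nitrogen path, built from the same two molecules with the ends of the azide swapped. Here too the reacting atoms form a ring of five atoms at the transition state. What are the two contacts this time? N4-C9 at the transition state of the acetoxy-bearing carbon at terminal nitrogen path, 2.19 Å, is longer than N1-C6, 2.15 Å. And how far have these two come? N1-C6 has covered 33% of the way to its product bond order at the transition state of the acetoxy-bearing carbon at terminal nitrogen path, and N4-C9 has covered 32% of the way to its product bond order.

You have both saddle points in front of you, and now you need an energy scale. Here barriers are counted from the separated molecules; unless something else is named they are given in electronic energy, in the gas phase, at ωB97M-V/def2-TZVP//B3LYP-D3(BJ)/def2-SVP. So how high are the two barriers? In the calculation, the barrier in electronic energy above the separated molecules at ωB97M-V/def2-TZVP//B3LYP-D3(BJ)/def2-SVP in the gas phase on the acetoxy-bearing carbon at substituted nitrogen path, 16.8 kcal/mol, and that on the acetoxy-bearing carbon at terminal nitrogen path, 17.0 kcal/mol, are about the same. And the gap between them? The barrier in electronic energy above the separated molecules at ωB97M-V/def2-TZVP//B3LYP-D3(BJ)/def2-SVP in the gas phase of the acetoxy-bearing carbon at terminal nitrogen path and that of the acetoxy-bearing carbon at substituted nitrogen path lie 0.2 kcal/mol apart, which counts as about the same. Can you name one path over the other? The acetoxy-bearing carbon at substituted nitrogen path and the acetoxy-bearing carbon at terminal nitrogen path lie too close to name a winner.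

What then sets the two transition states apart? Start with their place along the path: the transition state is early in both paths. Next, what about the balance of the two new bonds on the terminal nitrogen path? N1-C6 and N4-C9 are about equally far along at the transition state of the acetoxy-bearing carbon at terminal nitrogen path. And the products you drew at the start? For these, the reaction energy in electronic energy between the separate, relaxed molecules of the two sides at ωB97M-V/def2-TZVP//B3LYP-D3(BJ)/def2-SVP in the gas phase on the acetoxy-bearing carbon at substituted nitrogen path, -38.7 kcal/mol, and that on the acetoxy-bearing carbon at terminal nitrogen path, -39.1 kcal/mol, are about the same. One last look at the same pair of barriers, this time from the geometry calculation: the barrier in electronic energy above the separated molecules at B3LYP-D3(BJ)/def2-SVP in the gas phase on the acetoxy-bearing carbon at substituted nitrogen path, 10.5 kcal/mol, and that on the acetoxy-bearing carbon at terminal nitrogen path, 11.3 kcal/mol, are about the same.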